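In `COC(=O)[N-:6][N+:8](C)=[CH2:7].CO[CH:2]=[CH2:5]>>COC(=O)[N:6]1[N:8](C)[CH2:7][C@@H:2](OC)[CH2:5]1`, two bonds have to be made, C7-C2 and N6-C5, while C7-N8 drops to a single bond and C2-C5 drops to a single bond. The step drawn here, read from left to right, is a 1,3-dipolar cycloaddition of an azomethine imine to an alkene. The reacting core of the azomethine imine is the chain N6, N8, C7. N6 has a formal negative charge and carries the methoxycarbonyl group, an ester group joined to it through the carbonyl carbon. N8, joined to N6 by a single bond, has a formal positive charge and carries a methyl group. C7 is a methylene end, joined to N8 by the double bond as drawn. The alkene is a vinyl ether: C2 carries a methoxy group, through its oxygen, and one hydrogen, and C5 is a methylene end with two hydrogens. The new bonds join the ends of the two molecules: C7, the carbon of the azomethine imine, bonds to C2, the carbon with the methoxy group, and N6, the nitrogen with the ester group, bonds to the methylene end C5. N8 stands between the two reacting ends and forms no new bond. The product is a saturated five-membered ring of two nitrogens and three carbons, and the nitrogen-nitrogen bond of the azomethine imine is part of it. Neither nitrogen carries a formal charge now. N6 bears the ester group, N8 the methyl group, and C2, a new stereocentre as drawn, bears the methoxy group and one hydrogen beside its two ring neighbours. Electronic energies in the gas phase, barriers from the separated molecules; both levels on geometries from B3LYP-D3(BJ)/def2-SVP. The barrier of this step: 13.9 kcal/mol at B3LYP/def2-SVP; 6.1 kcal/mol at B3LYP-D3(BJ)/def2-SVP; the move, -7.8 kcal/mol. The 95 steps of its class computed alike show -9.6 kcal/mol in the median for that change, eight of ten between -10.3 kcal/mol and -8.2 kcal/mol: this step lies over the upper end of that span. In eight of ten or more of these steps the class's median, added to the barrier at B3LYP/def2-SVP, gave the barrier at B3LYP-D3(BJ)/def2-SVP to within 1.4 kcal/mol: on a next step of the class computed alike allow for that much. This step's own sum, 4.3 kcal/mol, misses its barrier at B3LYP-D3(BJ)/def2-SVP by 1.8 kcal/mol: more than the allowance; with nothing added the two barriers lie 7.8 kcal/mol apart; this step is one of the 95 steps counted.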